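Reading the drawings before anything else. The dipole is `c1ccc([C:4]#[N+:8][S-:6])cc1`: phenyl on C4, then N8, with S6 at the end. The alkene of the ethyl member is `CC/[CH:1]=[CH:3]\C`, ethyl on C1 and methyl on C3. The alkene of the 2-furyl member is `C/[CH:3]=[CH:1]\c1ccco1`, methyl on C3 again and a 2-furyl ring on C1. The whole reaction, ethyl case: `c1ccc([C:4]#[N+:8][S-:6])cc1.CC/[CH:1]=[CH:3]\C>>CC[C@H:1]1[C:4](c2ccccc2)=[N:8][S:6][C@H:3]1C`. For the 2-furyl case the product is `C[C@H:3]1[S:6][N:8]=[C:4](c2ccccc2)[C@H:1]1c1ccco1`. Two bonds form, C4-C1 and S6-C3, C1-C3 drops to a single bond, and C4-N8 goes from a triple to a double bond. The one change sits directly on a reacting atom: C1 is the carbon that receives C4, and C3 keeps the same methyl group in both.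

From the structures one would expect ethyl to offer no conjugation to the double bond. The forecaster reasoned that the furan ring would extend the pi system of the alkene. It reasoned that this should narrow the frontier gap to the dipole in either direction of electron flow. The forecaster judged that any loss of conjugation as C1 pyramidalizes would stay small. The forecaster expected the 2-furyl member to have the lower barrier, and it guessed a definite size for the gap.

Here the level is ωB97M-V/def2-TZVP//B3LYP-D3(BJ)/def2-SVP in the gas phase, energies are told in electronic energy and a barrier is measured from the separated molecules, save where something else is named. The blind forecast that the 2-furyl member would have the lower barrier holds: the barrier in electronic energy above the separated molecules at ωB97M-V/def2-TZVP//B3LYP-D3(BJ)/def2-SVP in the gas phase for the ethyl member, 11.2 kcal/mol, is higher than that for the 2-furyl member, 9.3 kcal/mol. On the size, the blind forecast of 3.0 kcal/mol for the gap by which the 2-furyl member would lie below the other, both barriers taken in electronic energy above the separated molecules at ωB97M-V/def2-TZVP//B3LYP-D3(BJ)/def2-SVP in the gas phase, came out 1.1 kcal/mol too large, which counts as a hit. In the calculation, the barrier in electronic energy above the separated molecules at ωB97M-V/def2-TZVP//B3LYP-D3(BJ)/def2-SVP in the gas phase of the 2-furyl member lies 1.9 kcal/mol below that of the ethyl member.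

Now the transition states. By bond order is meant the Wiberg bond order in the IAO basis, by charge the IAO charge, at B3LYP-D3(BJ)/def2-SVP. The transition state is early in both members. The question to start from is C4-C1, the new bond on the changed carbon. The two members are about the same in the share of its change in bond order that C4-C1 has made, the charge on C4 and the charge on C3, all at the transition state. The other new bond, S6-C3, joins the sulfur end of the dipole to the methyl-bearing carbon. The share of its change in bond order that S6-C3 has made at the transition state of the ethyl member, 27%, is smaller than that at the transition state of the 2-furyl member, 36%.

Two charges remain: S6, the end of the dipole, and C1, the carbon that carries the change. The charge on S6 at the transition state of the ethyl member, 0.02 e, is more negative than that at the transition state of the 2-furyl member, 0.05 e. On the alkene side, the charge on C1 at the transition state of the ethyl member, -0.16 e, is more positive than that at the transition state of the 2-furyl member, -0.20 e.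

Where the step ends: the reaction energy in electronic energy between the separate, relaxed molecules of the two sides at ωB97M-V/def2-TZVP//B3LYP-D3(BJ)/def2-SVP in the gas phase for the ethyl member, -50.7 kcal/mol, and that for the 2-furyl member, -50.0 kcal/mol, are about the same. Last, the geometry optimisations carry barriers of their own: the barrier in electronic energy above the separated molecules at B3LYP-D3(BJ)/def2-SVP in the gas phase for the ethyl member, 6.7 kcal/mol, and that for the 2-furyl member, 6.8 kcal/mol, are about the same.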